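The forecaster pictured a closed cycle of atoms on seeing `FC(F)(F)c1cccc(C[C:2]#[CH:9])c1.C[S:4][OH:8]>>C[S@@:4]([C:2](Cc1cccc(C(F)(F)F)c1)=[CH2:9])=[O:8]`, and it reasoned that both new bonds would form in the same event. As drawn, from left to right, this step is a syn addition of a sulfenic acid to an alkyne over five centres, giving the vinyl sulfoxide. Partner A is `[CH:9]#[C:2]Cc1cccc(C(F)(F)F)c1`, which bears C2 and C9, and partner B is `C[S:4][OH:8]`, which bears S4, H8 and O8.

What can be read off the drawing? The alkyne is terminal: C9 carries its own hydrogen, and C2 carries a methylene group that links it to a benzene ring. That ring bears a trifluoromethyl group in the meta position. In the other molecule S4 carries a methyl group and O8, and O8 carries H8. Two bonds must form, C9-H8 and C2-S4, and one must break, O8-H8. The triple bond C9-C2 and the single bond S4-O8 are both drawn as double bonds in the product, where S4 carries the methyl group, O8 and C2.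

How high should the climb be? The forecaster reasoned that a strong sulfinyl bond and the C2-S4 bond would be made while a weak O8-H8 bond and one pi bond would be spent. It concluded that the step would release much energy. The forecaster thought that the cyclic, charge-balanced nature of the step would ease the barrier. It also expected a good match between the alkyne and sulfenic acid orbitals to help.

Where should the saddle point sit, and how long should the changing bonds be? The forecaster reasoned that so strong a release of energy would place the saddle point somewhat before the midpoint. It expected C2-S4 to be still well beyond its final value. It thought that the hydrogen transfer would be fairly advanced, and it expected C9-H8 to be a forming bond that still had some way to go. The forecaster judged that the stretched sulfur bond would balance the advanced hydrogen transfer and that the transition state would be central.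

How much energy is at stake? Unless something else is named, an energy here is an electronic energy at PBE0-D3(BJ)/def2-TZVP on geometries from B3LYP-D3(BJ)/def2-SVP in the gas phase, and a barrier is counted from the separated molecules. Over the whole step the calculation finds a -38.4 kcal/mol reaction energy in electronic energy between the separate, relaxed molecules of the two sides at PBE0-D3(BJ)/def2-TZVP//B3LYP-D3(BJ)/def2-SVP in the gas phase.

What does it cost to bring the two partners to the saddle point, and what comes back? The electronic distortion energy of partner A at B3LYP-D3(BJ)/def2-SVP in the gas phase, 21.6 kcal/mol, is larger than that of partner B, 18.6 kcal/mol. The 21.6 kcal/mol of electronic energy to distort partner A, the 18.6 kcal/mol of electronic energy to distort partner B and the electronic interaction energy of -36.0 kcal/mol between them add up to the barrier of 4.2 kcal/mol in electronic energy above the separated molecules at B3LYP-D3(BJ)/def2-SVP in the gas phase. The height of the climb comes out as a barrier in electronic energy above the separated molecules at PBE0-D3(BJ)/def2-TZVP//B3LYP-D3(BJ)/def2-SVP in the gas phase that comes to 3.8 kcal/mol. The blind forecast of 21.0 kcal/mol for the barrier in electronic energy above the separated molecules at PBE0-D3(BJ)/def2-TZVP//B3LYP-D3(BJ)/def2-SVP in the gas phase was 17.2 kcal/mol too high.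

Which way does charge pass between the partners? The orbitals to compare are the HOMO of partner B at -6.1 eV at B3LYP-D3(BJ)/def2-SVP and the LUMO of partner A at -1.1 eV at B3LYP-D3(BJ)/def2-SVP. The gap from the HOMO of partner B to the LUMO of partner A at B3LYP-D3(BJ)/def2-SVP, 5.0 eV, is smaller than the gap from the HOMO of partner A to the LUMO of partner B at B3LYP-D3(BJ)/def2-SVP, 7.2 eV. The bond orders are of Wiberg's kind, in the IAO basis and the charges are IAO charges, at B3LYP-D3(BJ)/def2-SVP. Across the two molecules, partner B has given up 0.16 e of charge at the transition state, and partner A has taken up 0.16 e of charge at the transition state.

What does the saddle point look like in its lengths? For the new bond to sulfur, the optimised structure has C2-S4 at 2.37 Å at the transition state, on the way to C2-S4 at 1.84 Å at the product end of the path. The blind forecast of 2.35 Å for C2-S4 at the transition state was 0.02 Å too short, which counts as a hit.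

The new bond to hydrogen is the next question. Here the computed structure has C9-H8 at 1.45 Å, against C9-H8 at 1.09 Å at the product end of the path. The blind forecast of 1.55 Å for C9-H8 at the transition state was 0.10 Å too long, which counts as a hit.

What happens at the oxygen? The hydrogen on O8 goes from O8-H8 at 0.97 Å at the reactant end of the path to O8-H8 at 1.16 Å at the transition state.

How far has each bond come at the saddle point? The bond order of C9-H8 at the transition state, 0.37, and that of C2-S4, 0.39, are about the same. Alongside them stand O8-H8 with a bond order of 0.51 at the transition state and C9-C2 with a bond order of 2.34. Measured against the whole change, C9-H8 stands at 38% of its change in bond order; C2-S4 stands at 46% of its change in bond order; O8-H8 stands at 39% of its change in bond order. By this measure the hydrogen transfer trails C2-S4, so the guess that it would be advanced and balance the stretched sulfur bond does not hold. O8-H8 and C9-H8 are about equally far along at the transition state, and along the path O8-H8 and C9-H8 change together. Along the path the bonds change in one stage. On average the three forming and breaking bonds stand at 41% of their change in bond order at the transition state. The blind forecast that the transition state would be central holds: the saddle point is central. With the geometries unchanged, a better level, ωB97M-V/def2-TZVP, gives this step a barrier of 11.1 kcal/mol and a reaction energy of -32.2 kcal/mol.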